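`C1CC1[N+:7](=[CH2:6])[O-:3].FC[C:5]#[CH:2]`

Start with what hangs on the reacting atoms, the way you read any scheme at the desk. On the nitrone, N7 carries a cyclopropyl ring and the formal positive charge. O3 is bonded to N7 and holds the formal negative charge, and C6 is a plain methylene end, double-bonded to N7. On the alkyne, C5 carries a fluoromethyl group, which puts the fluorine one carbon away from C5, and C2 is the terminal carbon with one hydrogen on it. As drawn, the reaction is `C1CC1[N+:7](=[CH2:6])[O-:3].FC[C:5]#[CH:2]>>FC[C:5]1=[CH:2][O:3][N:7](C2CC2)[CH2:6]1`.

The step drawn here, read from left to right, is a 1,3-dipolar cycloaddition of a nitrone to an alkyne.

Two bonds form, C6-C5 and O3-C2. In the drawn product, C6-N7 drops to a single bond and C5-C2 drops to a double bond. The product has a five-membered ring made of C5, C2, O3, N7 and C6, with the fluoromethyl group still on C5 and the cyclopropyl ring still on N7. C6 keeps its two hydrogens, C2 keeps its one, and both formal charges are gone from the drawing. All of that can be read off the page. What the page leaves open is how high the climb is and where on the path the transition state stands.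

Throughout, the level is B3LYP-D3(BJ)/def2-SVP in the gas phase, the energies are given in electronic energy and a barrier is counted from the complex of the two partners, unless something else is named. The bond orders are of Wiberg's kind, in the IAO basis.

Where does the transition state lie? The transition state comes at 42% of the stretch of the path in which the bonds change. The atoms to watch at that point are C6 and C5 on one side of the ring and O3 and C2 on the other. 42% of the way along the stretch of the path in which the bonds change, the electronic energy at B3LYP-D3(BJ)/def2-SVP in the gas phase lies 12.7 kcal/mol above the complex of the two partners; C6-C5 measures 2.19 Å (bond order 0.33), O3-C2 measures 2.06 Å (0.35).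

How high is the climb? It comes out as a barrier of 12.7 kcal/mol in electronic energy above the complex of the two partners at B3LYP-D3(BJ)/def2-SVP in the gas phase, and beside it stands a barrier of 15.8 kcal/mol in electronic energy above the complex of the two partners at ωB97M-V/def2-TZVP//B3LYP-D3(BJ)/def2-SVP in the gas phase.

Is this transition state early or late? Early or late is judged here by the bond orders: on average the two forming bonds have come 32% of their way at the transition state (early under 40%, late over 60%), which makes it early; the place on the way, in per cent of the stretch, is a second measure. The path has a single stage.

Now go back to the two forming bonds, C6-C5 and O3-C2, near the close of the stretch. 99% of the way along the stretch of the path in which the bonds change, the electronic energy at B3LYP-D3(BJ)/def2-SVP in the gas phase lies 33.5 kcal/mol below the complex of the two partners; C6-C5 measures 1.55 Å (bond order 0.96), O3-C2 measures 1.42 Å (1.00).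

At 99% of that stretch the path is not yet at its end: the energy there lies 9.3 kcal/mol above the minimum at the product end of the path. For the step as drawn, the calculation finds a reaction energy of -42.8 kcal/mol in electronic energy between the minima at the two ends of the path at B3LYP-D3(BJ)/def2-SVP in the gas phase.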